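Start with the drawing and the groups on its reacting atoms: `O=[c:1]1[o:5][c:7](-c2cccc(-c3ncco3)c2)[n:2][s:9]1>>O=[C:1]=[O:5].c1cc(-c2ncco2)cc([C:7]#[N+:2][S-:9])c1`. As drawn, from left to right, this step is a loss of carbon dioxide from a 1,3,4-oxathiazol-2-one to a nitrile sulfide. What do you see in the reactant? A five-membered ring of the labelled atoms C1, O5, C7, N2 and S9, joined in that order and closed from S9 back to C1. C1 carries an exocyclic oxygen as a carbonyl group, and its ring neighbours are O5 and S9. What sits on C7? An aryl group: a benzene ring bonded directly to C7. Meta to that bond, the benzene ring carries an oxazole ring, attached through the carbon that stands between its nitrogen and its oxygen. And the other ring atoms? O5, N2 and S9 carry no substituent; each has its two ring neighbours and nothing else. Which bonds have to change? Two ring bonds break, C7-O5 and S9-C1. That cuts the ring into two fragments: one holds C1, O5 and the exocyclic oxygen, the other holds C7, N2 and S9. What is new in them? C1-O5 rises to a double bond, so C1 now bears two doubly bonded oxygens, and that fragment is carbon dioxide. In the other product, C7-N2, drawn as a double bond in the ring, is drawn as a triple bond. C7 keeps its aryl group, N2 bears a formal positive charge, and S9, now at the end of the chain, bears a formal negative charge. Both barriers are electronic energies in the gas phase, counted from the reactant at its lowest located minimum, on geometries from B3LYP-D3(BJ)/def2-SVP. The barrier of this step: 34.2 kcal/mol at B3LYP-D3(BJ)/def2-SVP; 41.9 kcal/mol at ωB97M-V/def2-TZVP; the move, +7.7 kcal/mol. Of its class 97 steps are computed alike: for them that move has a median of +7.5 kcal/mol, and eight of ten lie between +6.5 kcal/mol and +8.0 kcal/mol: this step lies inside that span. A next step of this class computed alike: its barrier at B3LYP-D3(BJ)/def2-SVP plus the class's median, give or take 1.0 kcal/mol, is what to expect at ωB97M-V/def2-TZVP: it held in eight of ten or more of these steps. This step's own sum, 41.7 kcal/mol, misses its barrier at ωB97M-V/def2-TZVP by 0.2 kcal/mol: within the allowance.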